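`CC[N+:4](=[CH2:5])[O-:2].C[C:1]#[C:9]c1ccoc1`

A ring of five atoms, O2, N4, C5, C1 and C9, is where the bonds change at the saddle point of this step: `CC[N+:4](=[CH2:5])[O-:2].C[C:1]#[C:9]c1ccoc1>>CC[N:4]1[CH2:5][C:1](C)=[C:9](c2ccoc2)[O:2]1`. The step drawn here, read from left to right, is a 1,3-dipolar cycloaddition of a nitrone to an alkyne.

What can be read off before any energy enters? On the left, N4 carries the ethyl group and a positive charge, with a double bond to the methylene end C5 and a single bond to O2, which carries the negative charge. In the alkyne, C1 bears a methyl group, C9 bears the furan ring, and a triple bond joins the two. Two bonds form, C5-C1 and O2-C9. C5-N4 drops to a single bond, and C1-C9 stands as a double bond in the product.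

All of that comes from the drawing, and a drawing holds no energy. A sceptic asks what a barrier for this step is worth. How high is the saddle point, and at which level is that height told? Handed the same structures, does another level return the same height? The geometry comes first. The saddle point and the minima on both sides were optimised at B3LYP-D3(BJ)/def2-SVP, and every other level named below is a single point on those geometries. For the energies, here the level is B3LYP-D3(BJ)/def2-SVP in the gas phase, energies are told in electronic energy and a barrier is measured from the separated molecules, save where something else is named. The starting figure is a barrier of 9.0 kcal/mol above the separated molecules, in electronic energy at B3LYP-D3(BJ)/def2-SVP in the gas phase.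

Now keep the structures and change the level. The first single point, on the basis set of the optimisation, yields a barrier of 11.8 kcal/mol above the separated molecules, in electronic energy at ωB97X-D/def2-SVP//B3LYP-D3(BJ)/def2-SVP in the gas phase. The next one, of the same name on another basis set, brings a barrier of 16.6 kcal/mol above the separated molecules, in electronic energy at ωB97X-D/def2-TZVP//B3LYP-D3(BJ)/def2-SVP in the gas phase. The last one stands on that basis set under another name and arrives at a barrier of 15.6 kcal/mol above the separated molecules, in electronic energy at M06-2X/def2-TZVP//B3LYP-D3(BJ)/def2-SVP in the gas phase.

What about the other end of the step, the product `CCN1CC(C)=C(c2ccoc2)O1`? The level of the optimisation returns a -46.9 kcal/mol reaction energy between the separate, relaxed molecules of the two sides, in electronic energy at B3LYP-D3(BJ)/def2-SVP in the gas phase. The first single point comes to a -52.3 kcal/mol reaction energy between the separate, relaxed molecules of the two sides, in electronic energy at ωB97X-D/def2-SVP//B3LYP-D3(BJ)/def2-SVP in the gas phase. The second has a -45.4 kcal/mol reaction energy between the separate, relaxed molecules of the two sides, in electronic energy at ωB97X-D/def2-TZVP//B3LYP-D3(BJ)/def2-SVP in the gas phase. The third has a -45.1 kcal/mol reaction energy between the separate, relaxed molecules of the two sides, in electronic energy at M06-2X/def2-TZVP//B3LYP-D3(BJ)/def2-SVP in the gas phase.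

One question remains for the saddle point: how wide is the gap between each single point and the level of the optimisation? Taking the levels in the same order, in electronic energy in the gas phase, the change from B3LYP-D3(BJ)/def2-SVP to ωB97X-D/def2-SVP//B3LYP-D3(BJ)/def2-SVP raises the barrier, counted from the separated molecules, by 2.8 kcal/mol. For the next one, in electronic energy in the gas phase, the change from B3LYP-D3(BJ)/def2-SVP to ωB97X-D/def2-TZVP//B3LYP-D3(BJ)/def2-SVP raises the barrier, counted from the separated molecules, by 7.6 kcal/mol. For the last, in electronic energy in the gas phase, the change from B3LYP-D3(BJ)/def2-SVP to M06-2X/def2-TZVP//B3LYP-D3(BJ)/def2-SVP raises the barrier, counted from the separated molecules, by 6.6 kcal/mol.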